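Which bonds have to be made and broken between the labelled atoms of `O=[C:4]([N:8]=[N+:2]=[N-:3])[C:5]1(c2ccco2)CC1>>[N:3]#[N:2].O=[C:4]=[N:8][C:5]1(c2ccco2)CC1`?

As drawn, from left to right, this step is a Curtius rearrangement.

One bond is new on the product side: C5-N8 forms. Two bonds are gone: C5-C4 breaks, and N8-N2 breaks. Two further bonds between labelled atoms change as drawn: C4-N8 rises to a double bond, and N2-N3 rises to a triple bond.

What is the molecule on the reactant side? It is an acyl azide, `[N-:3]=[N+:2]=[N:8][C:4](=O)[C:5]1(c2ccco2)CC1`. C4 is the carbon of its carbonyl group, and it holds the azide chain through N8. That chain runs from N8 through N2 to N3, with a formal positive charge on N2 and a formal negative charge on N3.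

What stands on the product side? There are two molecules. One is dinitrogen, `[N:3]#[N:2]`, built from N2 and N3. The other is an isocyanate, `O=[C:4]=[N:8][C:5]1(c2ccco2)CC1`, in which C4 stands between the oxygen and N8, and N8 carries C5. Neither product bears a formal charge.

What sits at the reacting atoms? C5 is a member of a cyclopropane ring, a ring of three carbons. It also carries a furan ring, attached through the ring carbon next to the furan oxygen.

A reaction energy here is the product side's energy less the reactant side's, taken between the separate, relaxed molecules of the two sides; everything here is at B3LYP-D3(BJ)/def2-SVP in the gas phase, the geometries and harmonic frequencies too; throughout this class one molecule becomes two; each species counts as an ideal gas at 1 atm, 298.15 K. This step has an electronic reaction energy of -41.4 kcal/mol; in free energy it stands at -54.7 kcal/mol: a correction of -13.3 kcal/mol. The entropy term alone comes to -11.5 kcal/mol: two molecules move and turn freely where one did, and what was vibration is now free motion; the remaining -1.8 kcal/mol of the correction comes from zero-point energy and thermal enthalpy.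

Class aside, over 8,144 computed steps in which one molecule becomes two, none larger than 24 non-hydrogen atoms, the median of the corrections is -15.1 kcal/mol and four in five fall between -17.1 kcal/mol and -13.3 kcal/mol; where no class is known, take 15.1 kcal/mol off the electronic reaction energy and keep a margin of 2.0 kcal/mol. The margin is too narrow for some kinds of splitting, though, which take off about 18 kcal/mol. In this one class 224 steps are counted: median correction -12.7 kcal/mol, four fifths of them between -13.3 kcal/mol and -12.0 kcal/mol; this step lies at the lower end of that range. With the class known, take 12.7 kcal/mol off a further step's electronic reaction energy to get the one in free energy, with a margin of 0.7 kcal/mol, as far as that range reaches from the median; the margins told here describe the correction's spread, not the reaction energy's accuracy.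

For this step the coarser estimate is -56.5 kcal/mol, the computed value -54.7 kcal/mol: 1.8 kcal/mol away, inside the coarser rule's margin of 2.0 kcal/mol. With the class's median instead, -41.4 kcal/mol less 12.7 kcal/mol makes -54.1 kcal/mol, 0.6 kcal/mol away from the computed -54.7 kcal/mol, inside the class's margin of 0.7 kcal/mol; the nearer estimate is the class's. This step's electronic reaction energy is better taken from ωB97M-V/def2-TZVP, which on the same geometries gives -50.8 kcal/mol.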